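`CC(=O)C1(C)CC[C:7](=[O+:3][O-:1])CC1`

C7-O1 is the bond to be made in `CC(=O)C1(C)CC[C:7](=[O+:3][O-:1])CC1>>CC(=O)[C@]1(C)CC[C@@:7]2(CC1)[O:3][O:1]2`. C7-O3 drops to a single bond, and no bond breaks. O3 and O1 are bonded to each other on both sides of the arrow.

As drawn, from left to right, this step is a closure of a carbonyl oxide to a dioxirane.

What stands around the reacting atoms? The carbon ring of the drawing has six members. C7 belongs to this ring, with a methylene group on either side of it. Across the ring from C7 stands a quaternary carbon that bears a methyl group and an acetyl group, and these are drawn alike on both sides. The new three-membered ring holds one carbon and two oxygens, and it shares one atom with the carbon ring.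

The left side carries a formal plus charge on O3 and a formal minus charge on O1. The right side carries no formal charges. How far has the new bond come at the saddle point, and what happens to the charge on the two atoms that it joins?

Bond orders are Wiberg bond orders in the IAO basis and charges are IAO charges, at B3LYP-D3(BJ)/def2-SVP. The optimised saddle point has a single imaginary frequency of 428i cm-1. How long is C7-O1 there? The structure has a C7-O1 distance of 2.03 Å at the transition state, against a C7-O1 distance of 1.40 Å at the product end of the path.

And the bonding at that point? The calculation places a bond order of 0.32 for C7-O1 at the transition state beside a bond order of 1.35 for C7-O3. Where does this point lie between the two ends? The saddle point is early.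

Does an intermediate interrupt the way? The path runs in one stage.

Which end of the new bond shifts in charge on the way to the saddle point? For C7 the calculation has a charge of 0.29 e on C7 at the reactant end of the path and a charge of 0.43 e on C7 at the transition state. For O1 the pair is a charge of -0.46 e on O1 at the reactant end of the path and a charge of -0.45 e on O1 at the transition state.

How high is the climb, and where does the step end? Energies are given in electronic energy at PBE0-D3(BJ)/def2-TZVP//B3LYP-D3(BJ)/def2-SVP in the gas phase and a barrier is counted from the minimum at the reactant end of the path, unless something else is named. The climb to the saddle point comes out as a 23.5 kcal/mol barrier at PBE0-D3(BJ)/def2-TZVP//B3LYP-D3(BJ)/def2-SVP in the gas phase, in electronic energy, above the minimum at the reactant end of the path. Closure of the three-membered ring completes the step with a -18.5 kcal/mol reaction energy at PBE0-D3(BJ)/def2-TZVP//B3LYP-D3(BJ)/def2-SVP in the gas phase, in electronic energy, between the minima at the two ends of the path.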